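`[CH:7]1=[CH:4][CH2:3][S:2][CH:8]=[CH:1]1>>[CH:7](/[CH:4]=[CH2:3])=[CH:1]/[CH:8]=[S:2]`

`COc1cccc([C:7]2=[CH:4][CH2:3][S:2][CH:8]=[CH:1]2)c1>>COc1cccc(/[C:7]([CH:4]=[CH2:3])=[CH:1]/[CH:8]=[S:2])c1`

Taken from left to right as drawn, the one reaction is a six-electron ring opening of a 2H-thiopyran, in which the bond from sulfur to the saturated ring carbon breaks, to an open-chain thiocarbonyl compound with a cis middle double bond and so is the other.

The single change between the two structures is the group on C7: a hydrogen atom in the hydrogen member, a 3-methoxyphenyl group in the 3-methoxyphenyl member. Each left-hand side is a six-membered ring of five carbon atoms and one sulfur atom. Each right-hand side is an open chain with a methylene group at one end and a thiocarbonyl group at the other. In both members the S2-C3 bond is lost. S2-C8 rises to a double bond, C3-C4 rises to a double bond, and C7-C1 rises to a double bond. C4-C7 drops to a single bond, and C1-C8 drops to a single bond. The varied group stands on an atom whose bonds change, on both sides: C7 is an end of C4-C7 and of C7-C1. Neither end of the lost S2-C3 bond carries the group: C4 stands between C7 and C3, and C1 and C8 stand between C7 and S2. In the 3-methoxyphenyl member a carbon atom of the phenyl ring is bonded to C7, and the methoxy group stands on that ring, two ring bonds from this carbon atom.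

The structures of reactants and products were optimised once, in the gas phase, and both media use them; what is compared throughout is the electronic reaction energy at B3LYP-D3(BJ)/def2-SVP; a difference of 1.0 kcal/mol or less is too close to call; above that, the lower reaction energy is the more negative or less positive one; both reaction energies are defined alike: the difference between the reactant and the product, each at its lowest located minimum, with the left-hand side subtracted. The hydrogen member's reaction energy in the gas phase amounts to 12.9 kcal/mol, the 3-methoxyphenyl member's to 14.1 kcal/mol; the difference comes to 1.2 kcal/mol, and the lower value belongs to the hydrogen member. Taken in a conductor-like polarizable continuum model of toluene, the reaction energy is 12.2 kcal/mol in the hydrogen member's case and 13.5 kcal/mol in the 3-methoxyphenyl member's; the difference comes to 1.3 kcal/mol, and the lower value belongs to the hydrogen member. Run the 3-methoxyphenyl member's reaction forwards and the hydrogen member's backwards, on paper: the energy of that exchange is the 3-methoxyphenyl member's reaction energy less the hydrogen member's. The step from the gas phase to the conductor-like model of toluene changes the reaction energy of the hydrogen member by -0.7 kcal/mol and that of the 3-methoxyphenyl member by -0.6 kcal/mol; the difference was +1.2 kcal/mol and becomes +1.3 kcal/mol: a change of 0.1 kcal/mol. For this class the count runs over 222 pairs, which draw on 205 reactions: this change of medium shifts a reaction energy by 0.7 kcal/mol and the difference within a pair by 0.3 kcal/mol, median sizes; in eight pairs out of ten the difference changes by at most 0.6 kcal/mol; ranking is possible in the gas phase for 181 pairs: in the conductor-like model of toluene the ranking comes out the same in 177, opposite in none, too close to call in 4; that count includes this pair. Looking ahead to the next pair of this class, the difference in the gas phase serves as the estimate in the conductor-like model of toluene, to within 0.6 kcal/mol eight times out of ten; the lower member stays the lower in 177 of 181 pairs that can be ranked; one reaction energy alone shifts by 0.7 kcal/mol in the median, at least double the 0.3 kcal/mol of a difference; the 0.6 kcal/mol reflects how the differences scatter, not how accurate the continuum model is. For this pair the rule is off by 0.1 kcal/mol, a miss within the 0.6 kcal/mol that covers eight pairs in ten; and the hydrogen member keeps the lower reaction energy from the gas phase to the conductor-like model of toluene.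

How often such an estimate holds was counted on some computed cases of the class; for further cases it may hold less often.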